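`C[C:1](C(=O)C[CH:4]=O)=[O:8]`

Student: If I quote a barrier for this hydrogen shift with ring closure, how does the number depend on the level it is taken at?

Tutor: Start with the bonds. C4-H4 breaks, C1-H4 forms, and C4-O8 forms. In the open chain `C[C:1](C(=O)C[CH:4]=O)=[O:8]` the atom C4 is the aldehyde carbon and carries H4, while C1 is the ketone carbon next to the methyl group and is doubly bonded to O8. In `C[CH:1]1C(=O)C[C:4](=O)[O:8]1` the former H4 sits on C1, and O8 bridges C1 and C4. C1-O8 drops to a single bond. The drawn product is a ring of five atoms with O8 as a member, and C4 keeps its own carbonyl oxygen, so an ester group now lies inside that ring.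

At the saddle point the reacting atoms C1, H4, C4 and O8 form a ring of four atoms. The hydrogen passes from C4 to C1 while O8 reaches for C4, all in the same step.

What is open, then? How high is the climb to that saddle point? What does each of the other levels give on the same set of structures? How large is each shift against the level of the geometries?

Before any energy, the convention: energies are given in electronic energy at B3LYP-D3(BJ)/def2-SVP in the gas phase, unless something else is named, and a barrier is counted from the minimum at the reactant end of the path.

Now the climb itself: with the saddle point and the minima on both sides kept as optimised at B3LYP-D3(BJ)/def2-SVP, the barrier in electronic energy above the minimum at the reactant end of the path in the gas phase comes to 58.5 kcal/mol at B3LYP-D3(BJ)/def2-SVP, 59.4 kcal/mol at B3LYP/def2-SVP, 61.1 kcal/mol at M06-2X/def2-TZVP and 58.7 kcal/mol at ωB97M-V/def2-TZVP.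

The energy between the two ends of the path is a separate matter. For the geometries' own level the calculation gives a reaction energy in electronic energy between the minima at the two ends of the path at B3LYP-D3(BJ)/def2-SVP in the gas phase that comes to -21.7 kcal/mol. Without the added term, the single points yield a reaction energy in electronic energy between the minima at the two ends of the path at B3LYP/def2-SVP//B3LYP-D3(BJ)/def2-SVP in the gas phase that comes to -21.5 kcal/mol. Next stands a reaction energy in electronic energy between the minima at the two ends of the path at M06-2X/def2-TZVP//B3LYP-D3(BJ)/def2-SVP in the gas phase that comes to -24.0 kcal/mol. The fourth entry is a reaction energy in electronic energy between the minima at the two ends of the path at ωB97M-V/def2-TZVP//B3LYP-D3(BJ)/def2-SVP in the gas phase that comes to -23.9 kcal/mol.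

Then the shifts of the barrier, in the same order of levels. To begin, going from B3LYP-D3(BJ)/def2-SVP to B3LYP/def2-SVP//B3LYP-D3(BJ)/def2-SVP, in electronic energy in the gas phase, moves the barrier, counted from the minimum at the reactant end of the path, by 0.8 kcal/mol, which counts as about the same. Next, going from B3LYP-D3(BJ)/def2-SVP to M06-2X/def2-TZVP//B3LYP-D3(BJ)/def2-SVP, in electronic energy in the gas phase, raises the barrier, counted from the minimum at the reactant end of the path, by 2.5 kcal/mol. Finally, going from B3LYP-D3(BJ)/def2-SVP to ωB97M-V/def2-TZVP//B3LYP-D3(BJ)/def2-SVP, in electronic energy in the gas phase, moves the barrier, counted from the minimum at the reactant end of the path, by 0.2 kcal/mol, which counts as about the same.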